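Notes to self on this step: `[Cl:3][c:5]1ncccc1[C@H](OC1CN(C1)C(N1CCCCC1)=O)c1ccc(cc1)F.c1c[n-:8]cc1>>c1(F)ccc(cc1)[C@@H](OC1CN(C(N2CCCCC2)=O)C1)c1[c:5](nccc1)-[n:8]1cccc1.[Cl-:3]`.

Reaction to the structures: the forecaster reasoned that the ring nitrogen beside C5 should be the only real activator because it would take up negative charge during the attack. The forecaster judged the pyrrolide to be a soft anion and a weak nucleophile because its charge is shared around its ring. The forecaster expected the ether branch on the neighbouring carbon to hinder the approach and raise the barrier somewhat. The forecaster reasoned that polarised contacts from that branch, the fluorophenyl ring and the urea would stabilise the reactants and so deepen the minimum that the barrier is counted from. The forecaster assumed that a polarisable substrate should stabilise the developing charge and offset part of this. The forecaster concluded with one figure for the barrier from the balance of these effects.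

For the geometry, the forecaster expected C5-N8 to be well formed at the transition state but longer than a normal single bond. The forecaster pictured C5-Cl3 as moderately stretched there, since the chloride should be starting to depart.

In kind, the step is an attack of an anion on a halogen-bearing aromatic carbon.

Two bonds are at stake: C5-N8 forms and C5-Cl3 breaks. C5 is the ring carbon that bears Cl3 and stands next to the ring nitrogen, and N8 is the anionic nitrogen of the five-membered pyrrolide.

Behind both geometries and energies stands OrbMol v2, a neural network potential.

Values are gas-phase free energy (low modes after Grimme, at 298 K and 1 atm), measured from the partners' complex, unless said otherwise.

How high is the step? The calculation lands on a 16.8 kcal/mol barrier. The barrier is that of one initial conformer.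

The blind forecast of 19.0 kcal/mol for the barrier lies 2.2 kcal/mol over the calculated value.

The energy balance of the step comes to a reaction energy of -32.1 kcal/mol from start to end of the path, the products lying together as one complex.

Now the geometry, new bond to begin with. GFN2-xTB provided both the charges and the Wiberg bond orders.

The product has a C5-N8 separation of 1.42 Å at the path's end. The saddle point has C5-N8 with a bond order of 0.40 at the transition state, and its optimised structure shows C5-N8 of length 1.98 Å at the transition state.

The forecast of 1.88 Å for C5-N8 is 0.10 Å shorter than the calculated value.

Then the leaving chlorine. The reactant has C5-Cl3 of length 1.74 Å at the reactant end of the path. The saddle point carries C5-Cl3 with a bond order of 0.87 at the saddle, and the distance there is C5-Cl3 measuring 1.81 Å in the transition structure.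

The guess of 2.12 Å for C5-Cl3 is 0.31 Å longer than the calculated value. The potential was trained to match ωB97M-V/def2-TZVPD. To match DFT on steps of this kind, the energy of the saddle point was lowered by three tenths of a kcal/mol.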